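What can be read off the drawn structures before any number is asked for? The amino member is `C/[CH:7]=[C:5](C)\[C:2](N)=[CH:3]/O`, the hydroxy member `C/[CH:7]=[C:5](C)\[C:2](O)=[CH:3]/O`. In both, four carbons carry the change: C3, C2, C5 and C7. C3 bears a hydroxy group and a hydrogen, C5 a methyl group, C7 a methyl group and a hydrogen. C2 bears the one group that varies, amino or hydroxy. The C3-C7 bond forms, and the reacting atoms make a ring of four. C2-C3 drops to a single bond, C2-C5 rises to a double bond, and C5-C7 drops to a single bond. The products are `C[C:5]1=[C:2](N)[CH:3](O)[CH:7]1C` and `C[C:5]1=[C:2](O)[C@H:3](O)[C@H:7]1C`. C2 takes no part in the new bond itself. It is bonded to C3, which does.

What would one say of the two barriers from that alone? The forecaster reasoned that a group on an inner carbon of the diene acts only through conjugation, so the two barriers should differ by a small amount. It reasoned that a donor there would push electron density toward the end carbons and would ease the twist that the closure asks of them. The forecaster judged the amino group the stronger donor of the two, so its transition state was expected to be stabilised more. The forecaster argued as well that the amino group would stabilise the open reactant more, which should pull the two barriers back toward each other.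

What has to be fixed before an energy means anything? For all that comes below, the level is B3LYP-D3/TZVP in the gas phase and the energies are given in electronic energy, unless something else is named; a barrier is counted from the reactant as the data set optimised it on its own. The energies are the RGD1 data set's own, at B3LYP-D3/TZVP; the set assigned each saddle point to its reaction with a trained classifier and reports no path followed from any of them at a DFT level; bond orders and charges are ours, at B3LYP-D3(BJ)/def2-SVP on the data set's geometries.

Which member stands where? On the direction, the blind forecast that the amino member would have the lower barrier holds: the barrier in electronic energy at B3LYP-D3/TZVP in the gas phase (above the reactant as the data set optimised it on its own) for the hydroxy member, 46.1 kcal/mol, is higher than that for the amino member, 44.1 kcal/mol. How wide is the gap? The calculation gives a plain answer: the barrier in electronic energy at B3LYP-D3/TZVP in the gas phase (above the reactant as the data set optimised it on its own) of the hydroxy member lies 2.0 kcal/mol above that of the amino member. On its size, the blind forecast of 2.0 kcal/mol for the gap by which the amino member would lie below the other, both barriers taken in electronic energy at B3LYP-D3/TZVP in the gas phase (above the reactant as the data set optimised it on its own), came out exactly right, which counts as a hit.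

What does the saddle point look like in each member? A word on the measures is needed: the bond orders are of Wiberg's kind, in the IAO basis and the charges are IAO charges, at B3LYP-D3(BJ)/def2-SVP on the data set's geometries. On the position between the two sides, the calculation finds that the transition state is central in both members. What sits on the two carbons of the new bond? By the calculation, the two members are about the same in the charge on C3 and the charge on C7, all at the transition state.

What does the product side cost in each case? The calculation finds that the reaction energy in electronic energy at B3LYP-D3/TZVP in the gas phase (between the molecules of the two sides, each as the data set optimised it on its own) for the amino member, 1.4 kcal/mol, is lower than that for the hydroxy member, 4.4 kcal/mol.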